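`CC(C)=[C:7]=[O:6].C[C:5](F)=[C:8]=O`

Two bonds have to form, C5-C7 and C8-O6. In the same step C5-C8 drops to a single bond, and C7-O6 drops to a single bond. As drawn, from left to right, this step is a [2+2] cycloaddition of two ketenes to a 4-alkylidene beta-lactone (the diketene type). In `CC(C)=[C:7]=[O:6]`, C7 is the central carbon of the ketene, doubly bonded to O6 and to the carbon that bears two methyl groups. In `C[C:5](F)=[C:8]=O`, C5 bears a methyl group and a fluorine atom, and C8 is the central carbon, doubly bonded to C5 and to its own oxygen. Read from the labels, C7 takes a new bond to C5 and stays doubly bonded to the carbon with the two methyl groups, while O6 takes a new bond to C8, which keeps its own oxygen as a carbonyl oxygen. The product `CC(C)=C1OC(=O)[C@@]1(C)F` is drawn with a ring of four atoms, one of them oxygen, and with a double bond standing outside that ring.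

The saddle point and the minima on both sides were optimised at B3LYP-D3(BJ)/def2-SVP, and each of the other levels is a single point on those structures. How high is the saddle point at each level? What reaction energy does each level assign to the step? And how large is the shift in the barrier from one level to another?

Barriers are counted from the separated molecules; unless something else is named they are given in electronic energy, in the gas phase, at B3LYP-D3(BJ)/def2-SVP. For the saddle point, the level of the optimisation itself yields a barrier in electronic energy above the separated molecules at B3LYP-D3(BJ)/def2-SVP in the gas phase that comes to 13.5 kcal/mol. A single point on the same structures delivers a barrier in electronic energy above the separated molecules at PBE0-D3(BJ)/def2-SVP//B3LYP-D3(BJ)/def2-SVP in the gas phase that comes to 11.9 kcal/mol. The remaining single point delivers a barrier in electronic energy above the separated molecules at ωB97X-D/def2-TZVP//B3LYP-D3(BJ)/def2-SVP in the gas phase that comes to 19.2 kcal/mol.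

Now the two sides of the reaction. Between the two ketenes and the drawn product, the calculation has a -44.6 kcal/mol reaction energy in electronic energy between the separate, relaxed molecules of the two sides at B3LYP-D3(BJ)/def2-SVP in the gas phase. The single point on the same minima yields a -52.2 kcal/mol reaction energy in electronic energy between the separate, relaxed molecules of the two sides at PBE0-D3(BJ)/def2-SVP//B3LYP-D3(BJ)/def2-SVP in the gas phase. The remaining single point yields a -44.4 kcal/mol reaction energy in electronic energy between the separate, relaxed molecules of the two sides at ωB97X-D/def2-TZVP//B3LYP-D3(BJ)/def2-SVP in the gas phase.

What is left is the size of each shift in the barrier, taken against the level of the optimisation and in the same order as above. In electronic energy in the gas phase, the change from B3LYP-D3(BJ)/def2-SVP to PBE0-D3(BJ)/def2-SVP//B3LYP-D3(BJ)/def2-SVP lowers the barrier, counted from the separated molecules, by 1.6 kcal/mol. For the remaining level, in electronic energy in the gas phase, the change from B3LYP-D3(BJ)/def2-SVP to ωB97X-D/def2-TZVP//B3LYP-D3(BJ)/def2-SVP raises the barrier, counted from the separated molecules, by 5.7 kcal/mol.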